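Look at the two ethers as drawn, `[CH2:9]=[CH:5][O:4][CH2:6]/[CH:2]=[CH:1]\CC#N` and `[CH2:9]=[CH:5][O:4][CH2:6]/[CH:2]=[CH:1]\c1ccco1`. O4 carries a vinyl group on one side, made up of C5 and C9. On its other side runs a chain of C6, C2 and C1, with a double bond between C2 and C1. The one thing that differs sits on C1: a cyanomethyl group in one member, a 2-furyl ring in the other. Is C1 a spectator? No, you are looking at a reacting atom: C9-C1 forms on it, and O4-C6 breaks in the same step. C5-O4 and C6-C2 rise to double bonds, and C9-C5 and C2-C1 drop to single bonds. The reacting atoms form a ring of six atoms, in a chair.

What would you predict from the structures alone? The forecaster reasoned that the furan ring would take up partial positive or radical-like character at C1 in the transition state. The forecaster also thought that conjugation of the ring with the C1-C2 double bond in the reactant would offset part of that help. The forecaster expected the cyanomethyl group to act almost like a plain alkyl chain. The forecaster concluded that the 2-furyl member would have the lower barrier. It also guessed a figure for the gap between the two.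

Barriers are counted from the reactant at its lowest located minimum; unless something else is named they are given in electronic energy, in the gas phase, at ωB97M-V/def2-TZVP//B3LYP-D3(BJ)/def2-SVP. On the direction of the effect, the blind forecast that the 2-furyl member would have the lower barrier does not hold: the barrier in electronic energy above the reactant at its lowest located minimum at ωB97M-V/def2-TZVP//B3LYP-D3(BJ)/def2-SVP in the gas phase for the 2-furyl member, 35.6 kcal/mol, is higher than that for the cyanomethyl member, 33.3 kcal/mol. The blind forecast of 2.5 kcal/mol for the gap by which the 2-furyl member would lie below the other, both barriers taken in electronic energy above the reactant at its lowest located minimum at ωB97M-V/def2-TZVP//B3LYP-D3(BJ)/def2-SVP in the gas phase, came out 4.8 kcal/mol too large. In the calculation, the barrier in electronic energy above the reactant at its lowest located minimum at ωB97M-V/def2-TZVP//B3LYP-D3(BJ)/def2-SVP in the gas phase of the 2-furyl member lies 2.3 kcal/mol above that of the cyanomethyl member.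

Now turn to the transition states and take the bonds one at a time. What about C9-C1, the new bond on the carbon that carries the group? C9-C1 at the transition state of the cyanomethyl member, 2.36 Å, is shorter than that bond at the transition state of the 2-furyl member, 2.43 Å. And O4-C6, the bond that breaks? O4-C6 at the transition state of the 2-furyl member, 2.01 Å, is longer than that bond at the transition state of the cyanomethyl member, 1.91 Å.

How far have these two bonds come? By bond order is meant the Wiberg bond order in the IAO basis, at B3LYP-D3(BJ)/def2-SVP. The mean share of their change in bond order that the two forming and breaking bonds have made at the transition state of the cyanomethyl member, 42%, and that at the transition state of the 2-furyl member, 45%, are about the same. Within each member, at the transition state of the cyanomethyl member, O4-C6 is further along than C9-C1, and at the transition state of the 2-furyl member, O4-C6 is further along than C9-C1. How evenly do the bonds change? The synchronicity at the transition state of the 2-furyl member, 0.63, is smaller than that at the transition state of the cyanomethyl member, 0.74. And where along the path does the saddle point stand? The transition state is central in both members.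

Where does each step end? The reaction energy in electronic energy between the separate, relaxed molecules of the two sides at ωB97M-V/def2-TZVP//B3LYP-D3(BJ)/def2-SVP in the gas phase for the cyanomethyl member, -19.7 kcal/mol, is lower than that for the 2-furyl member, -13.4 kcal/mol.

And the C9-C1 distance at the transition state: does it go along with the barrier here?

In this pair the lower barrier in electronic energy above the reactant at its lowest located minimum at ωB97M-V/def2-TZVP//B3LYP-D3(BJ)/def2-SVP in the gas phase goes with the shorter C9-C1 distance at the transition state.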